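Everything the forecast could draw on lay in the structures, the bonds that change, the level, the medium and the question; no number of the calculation was open to it. The step drawn here, read from left to right, is a [2+2] cycloaddition of two ketenes to a 4-alkylidene beta-lactone (the diketene type). Partner A is `C[CH:6]=[C:7]=O`, which bears C6 and C7, and partner B is `CC(C)(C)C=[C:9]=[O:3]`, which bears O3 and C9.

In partner A, C6 bears the methyl group and is double-bonded to C7, the middle carbon of the ketene. In partner B, C9 is the middle carbon of the ketene and is double-bonded to O3, while its other neighbour bears the tert-butyl group. The two bonds that form are C6-C9 and C7-O3. C6-C7 drops to a single bond, and C9-O3 drops to a single bond. The product holds a four-membered ring. In it, C6 is joined to C9 and C7, and O3 links C7 to C9. C7 keeps its carbonyl oxygen, the methyl group stays on C6, and the tert-butyl group stays on the carbon outside the ring that is double-bonded to C9.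

The forecaster reasoned that the terminal carbon C6 would attack C9 as the electrophilic site. The carbon-carbon bond was therefore expected to be short at the saddle point. The forecaster argued that the carbon-oxygen bond would close largely after the saddle point, and that its distance there would be clearly longer. The forecaster reasoned that two cumulated systems would have to be distorted out of linearity, and that this would cost a barrier of real height. The transition state was expected to sit at a central position along the path, with one new bond part formed and the other just started.

In the calculation the saddle point carries a single imaginary frequency of 291i cm-1, and the path runs in one stage. The new carbon-carbon contact comes up now: the optimised structure has C6-C9 measuring 1.68 Å at the transition state. The forecast of 2.05 Å for C6-C9 is 0.37 Å longer than the calculated value. On the oxygen side, the same structure has C7-O3 measuring 2.44 Å. The forecast of 2.55 Å for C7-O3 is 0.11 Å longer than the calculated value and counts as a hit. The finished ring has C6-C9 measuring 1.52 Å at the product end of the path and C7-O3 measuring 1.39 Å.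

The next question is energy. Energies are given in electronic energy at ωB97M-V/def2-TZVP//B3LYP-D3(BJ)/def2-SVP in the gas phase, unless something else is named, and a barrier is counted from the separated molecules. The account opens with the cost of deforming the partners: the electronic distortion energy of partner B at B3LYP-D3(BJ)/def2-SVP in the gas phase, 28.8 kcal/mol, is larger than that of partner A, 11.8 kcal/mol. Against this cost stands an electronic interaction energy of -23.3 kcal/mol between the two distorted partners at the transition state at B3LYP-D3(BJ)/def2-SVP in the gas phase. The height of the saddle point itself comes next. The barrier in electronic energy above the separated molecules in the gas phase, always with the saddle point and the minima on both sides as optimised at B3LYP-D3(BJ)/def2-SVP, comes to 17.3 kcal/mol at B3LYP-D3(BJ)/def2-SVP, 22.0 kcal/mol at B3LYP/6-31G(d), 19.4 kcal/mol at M06-2X/def2-TZVP, 19.7 kcal/mol at ωB97X-D/def2-TZVP and 18.3 kcal/mol at ωB97M-V/def2-TZVP. The blind forecast of 27.0 kcal/mol for the barrier in electronic energy above the separated molecules at ωB97M-V/def2-TZVP//B3LYP-D3(BJ)/def2-SVP in the gas phase lies 8.7 kcal/mol over the calculated value. Between the two ends of the step lies a reaction energy of -30.4 kcal/mol in electronic energy between the separate, relaxed molecules of the two sides at ωB97M-V/def2-TZVP//B3LYP-D3(BJ)/def2-SVP in the gas phase.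

What remains is the look of the saddle point in terms of electrons and bonds. Here the bond orders are of Wiberg's kind, in the IAO basis and the charges are IAO charges, at B3LYP-D3(BJ)/def2-SVP. Between the partners, partner A has given up 0.47 e of charge at the transition state, and partner B has taken up 0.47 e of charge at the transition state. The structure at the saddle point has C6-C9 with a bond order of 0.68 at the transition state and C7-O3 with a bond order of 0.13. Of the two drawn double bonds, it has C6-C7 with a bond order of 1.21 and C9-O3 with a bond order of 1.45. Set against the two ends of the path, C6-C9 has made 69% of its change in bond order, and C7-O3 has made 13% of its change in bond order. The two forming bonds have made 41% of their change in bond order on average. The blind forecast that the transition state would be central holds: the transition state is central.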